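Which bonds have to be made and broken between the named atoms of this reaction: `[BH3-:5][NH3+:7].C[C:8](C)=[N:4]c1ccccc1F>>[BH2:5][NH2:7].C[CH:8](C)[NH:4]c1ccccc1F`? The step drawn here, read from left to right, is a transfer of two hydrogens from an amine borane to an imine. H7-N4 and H5-C8 are the two new bonds on the product side; H7-N7 and B5-H5 are the two that are gone. On the left stands the amine borane `[BH3-:5][NH3+:7]`, in which B5 carries three hydrogens, H5 among them, and a formal negative charge, while N7 carries three hydrogens, H7 among them, and a formal positive charge. Beside it stands the imine `C[C:8](C)=[N:4]c1ccccc1F`. Its C8 bears two methyl groups and a double bond to N4, and N4 bears a benzene ring with a fluorine on the ring carbon next to the one attached to N4. On the right, `[BH2:5][NH2:7]` has B5 and N7 bonded to each other, each with two hydrogens and neither with a formal charge. The second product, `C[CH:8](C)[NH:4]c1ccccc1F`, is the amine that the imine becomes. C8-N4 drops to a single bond. C8 now holds the former H5 beside its two methyl groups, and N4 holds the former H7 beside C8 and the ring. The energies are electronic, in the gas phase; each reaction energy is taken between the separate, relaxed molecules of the two sides; the geometries come from B3LYP-D3(BJ)/def2-SVP and stay the same at both levels. From M06-2X/def2-TZVP to ωB97M-V/def2-TZVP this step's reaction energy goes from -30.2 kcal/mol to -28.8 kcal/mol, a shift of +1.4 kcal/mol. Among the 127 steps counted for this class, the median shift is +1.2 kcal/mol, with eight of ten between +0.8 kcal/mol and +1.6 kcal/mol; this step is among those counted and lies inside that span. For a further step of this class, the estimate of the reaction energy at ωB97M-V/def2-TZVP is the value at M06-2X/def2-TZVP plus 1.2 kcal/mol, give or take 0.4 kcal/mol, that span's farthest reach from its median; that margin is on the change of level alone. For this step the rule yields -30.2 kcal/mol plus 1.2 kcal/mol, that is -29.0 kcal/mol, where ωB97M-V/def2-TZVP gives -28.8 kcal/mol; the two values lie 0.2 kcal/mol apart, inside the margin.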